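Groups on the reacting atoms, straight off `CC(C)/[CH:3]=[S+:5]/[O-:6].C/[CH:4]=[CH:9]/c1ccoc1>>CC(C)[C@@H:3]1[S:5][O:6][C@@H:4](C)[C@@H:9]1c1ccoc1`. C3 carries an isopropyl group and one hydrogen, and it is double-bonded to S5, which holds the formal plus charge. O6 sits on S5 and holds the formal minus charge. The drawn geometry of that double bond puts the isopropyl group and O6 on opposite sides. In the other partner, `C/[CH:4]=[CH:9]/c1ccoc1`, C4 carries a methyl group and one hydrogen, and C9 carries a furan ring and one hydrogen. The furan is attached through a ring carbon that has no bond to the ring oxygen, and the methyl group and the furan are drawn trans across the double bond.

The step drawn here, read from left to right, is a 1,3-dipolar cycloaddition of a sulfine (a thiocarbonyl oxide) to an alkene.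

Working through the atoms: C3, S5 and O6 are the three-atom unit of the sulfine, with C3 and O6 as its two ends, and C4 and C9 are the two alkene carbons. The end C3 meets the furan-bearing carbon, and C3-C9 is a new bond. The end O6 meets the methyl-bearing carbon, and O6-C4 is a new bond. Two bonds form in the same step, and the drawing shows no bond breaking. C3-S5 drops to a single bond, and C9-C4 drops to a single bond. S5-O6 is drawn single on both sides, while the formal charges on S5 and O6 are gone in the product.

Product as drawn, `CC(C)[C@@H:3]1[S:5][O:6][C@@H:4](C)[C@@H:9]1c1ccoc1`: a five-membered ring running C3, S5, O6, C4, C9 and back to C3, with sulfur and oxygen as neighbours in the ring. The isopropyl group stays on C3, the methyl group on C4 and the furan on C9, and the furan ring is drawn the same on both sides. The carbons C3, C4 and C9 are each drawn as stereocentres with one hydrogen, and C9 stands between the other two. At the saddle point the reacting atoms form a ring of five atoms, and the shape is exo. Endo and exo go by the alkene's methyl group here, and not by its aryl group.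

How far a bond has come means the share that it has made of its change in Wiberg bond order between the path's two ends; energies are electronic, at B3LYP-D3(BJ)/def2-SVP, in the gas phase, counted from the complex of the two partners. This step's barrier is 14.2 kcal/mol and its reaction energy -29.5 kcal/mol. The saddle point in numbers: C3-C9 2.27 Å (bond order 0.35) and O6-C4 2.06 Å (bond order 0.37). There the two forming bonds have come 37% of their way on the mean; in its class, 299 steps computed alike, the median is 37% and eight of ten lie between 33% and 39%: this step lies inside that span. Cut in two at their median reaction energy, -30.6 kcal/mol, these steps part so: the more downhill half has its saddle points at a median of 36%, the other half at 38%: in this class the bonds have come less far at the saddle points of the more downhill steps; this step is of the less downhill half. Over 87 classes computed alike the classes' saddle points lie at a median of 27% in the most downhill third of the classes, by their median reaction energies (-107.9 kcal/mol to -31.5 kcal/mol), of 39% in the middle third and of 51% in the third at the uphill end (-9.5 kcal/mol to +39.7 kcal/mol); this step's class, at -30.6 kcal/mol, stands in the middle third; for related steps textbooks know this direction, the more downhill the earlier the saddle point, as the Hammond postulate. A next step of this step's class has 4 points to allow for around the class's median: eight of ten or more of its steps keep within that; less far the more downhill that next step is. A basis as small as def2-SVP describes oxidised sulfur poorly. With the geometries unchanged, a better level, ωB97M-V/def2-TZVP, gives this step a barrier of 21.8 kcal/mol and a reaction energy of -26.0 kcal/mol. At ωB97M-V/def2-TZVP the median reaction energy for this step's class would be about -27 kcal/mol in place of -30.6 kcal/mol.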